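`[CH2:6]=[N+:2]=[N-:5].C/[CH:1]=[N:8]/c1ccc(Cl)cc1`

Five atoms make up the ring I have to follow: C1, C6, N2, N5 and N8. The step as drawn is `[CH2:6]=[N+:2]=[N-:5].C/[CH:1]=[N:8]/c1ccc(Cl)cc1>>C[C@H:1]1[CH2:6][N:2]=[N:5][N:8]1c1ccc(Cl)cc1`. The step drawn here, read from left to right, is a 1,3-dipolar cycloaddition of a diazo compound to an imine. Partner A is `[CH2:6]=[N+:2]=[N-:5]`, which bears N2, N5 and C6, and partner B is `C/[CH:1]=[N:8]/c1ccc(Cl)cc1`, which bears C1 and N8.

Now I read the bonds. Two bonds form, C6-C1 and N5-N8. C6-N2 drops to a single bond. C1-N8 drops to a single bond too. The methyl group sits on C1. The benzene ring carrying chlorine sits on N8. C6 bears two hydrogens.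

So I have three open questions. Does the path stop at an intermediate? Do both new bonds come on at one pace, or does one run on ahead? Which partner gives electrons?

I take the path itself. The path runs in one stage. Next I go to the saddle point, which has C6-C1 at 2.01 Å and N5-N8 at 2.39 Å at the transition state. The ring closes with C6-C1 measuring 1.54 Å at the product end of the path and N5-N8 measuring 1.36 Å.

Those lengths call for bond orders. By bond order is meant the Wiberg bond order in the IAO basis, by charge the IAO charge, at B3LYP-D3(BJ)/def2-SVP. The bond order of C6-C1 at the transition state, 0.48, is larger than that of N5-N8, 0.22. C6-C1 has covered 49% of the way to its product bond order at the transition state, and N5-N8 has covered 19% of the way to its product bond order. Along the path C6-C1 changes before N5-N8. Where does the saddle point lie between the two ends? The two forming bonds have made 34% of their change in bond order on average at the transition state. This is an early transition state.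

Now the electrons. I start from the frontier orbitals, where the gap from the HOMO of partner A to the LUMO of partner B at B3LYP-D3(BJ)/def2-SVP, 5.0 eV, and the gap from the HOMO of partner B to the LUMO of partner A at B3LYP-D3(BJ)/def2-SVP, 4.8 eV, are about the same. Next I check the charges. Partner A holds -0.42 e on C6 at the reactant end of the path and -0.28 e on C6 at the transition state. Partner B holds -0.27 e on N8 at the reactant end of the path and -0.35 e on N8 at the transition state.

How high is the climb? What follows is enthalpy at ωB97M-V/def2-TZVP on geometries from B3LYP-D3(BJ)/def2-SVP in the gas phase wherever nothing else is named, with each barrier counted from the complex of the two partners. The calculation gives a barrier of 20.9 kcal/mol in enthalpy above the complex of the two partners at ωB97M-V/def2-TZVP//B3LYP-D3(BJ)/def2-SVP in the gas phase. And where does the step end? I finish with a reaction energy in enthalpy between the minima at the two ends of the path at ωB97M-V/def2-TZVP//B3LYP-D3(BJ)/def2-SVP in the gas phase that comes to -20.5 kcal/mol.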